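What sits on the reacting atoms can be read off the drawing: `O=S(=O)(c1ccccc1)[C:9]([CH:8]=[CH2:6])=[CH2:5].N#C[C:2]#[CH:3]>>N#C[C:2]1=[CH:3][CH2:6][CH:8]=[C:9](S(=O)(=O)c2ccccc2)[CH2:5]1`. C5 and C6 are the two methylene ends of the diene. C9 carries the phenylsulfonyl group and stands next to C5. C8 carries a hydrogen. On the alkyne, C2 bears the cyano group and C3 bears a hydrogen. What has to change? C5-C2 forms, C6-C3 forms, C8-C9 rises to a double bond, C2-C3 drops from a triple to a double bond, C6-C8 drops to a single bond and C9-C5 drops to a single bond. As drawn, from left to right, this step is a Diels-Alder reaction with an alkyne as the dienophile.

How hard should that be? The forecaster reasoned that the cyano group lowers the acceptor level of the alkyne. It reasoned that the sulfonyl group on C9 would work slightly against the diene's role. The forecaster argued that the linear triple bond must bend on the way, but it judged the cyano-bearing alkyne a good partner. The forecaster concluded that the barrier should be that of an activated but imperfect pair. How much energy should the step release? The forecaster reasoned that trading two pi bonds for two sigma bonds should release more than the corresponding alkene would, and it thought that bare electronic energies would exaggerate the figure.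

A sceptic first asks what any number refers to. Here, unless something else is named, barriers are counted from the separated molecules and given in electronic energy, in the gas phase, at ωB97M-V/def2-TZVP//B3LYP-D3(BJ)/def2-SVP. For the saddle point of this step the calculation has a barrier that comes to 16.3 kcal/mol in electronic energy above the separated molecules at ωB97M-V/def2-TZVP//B3LYP-D3(BJ)/def2-SVP in the gas phase. The blind forecast of 20.0 kcal/mol for the barrier in electronic energy above the separated molecules at ωB97M-V/def2-TZVP//B3LYP-D3(BJ)/def2-SVP in the gas phase came out 3.7 kcal/mol too high.

Is that the number to trust, though? Zero-point energy is the vibrational energy that a molecule keeps even at absolute zero. With that term included, the count comes to a barrier that comes to 17.1 kcal/mol in electronic energy with zero-point energy above the separated molecules at ωB97M-V/def2-TZVP//B3LYP-D3(BJ)/def2-SVP in the gas phase. What about thermal terms? Enthalpy brings a barrier that comes to 16.4 kcal/mol in enthalpy above the separated molecules at ωB97M-V/def2-TZVP//B3LYP-D3(BJ)/def2-SVP in the gas phase. Free energy brings a barrier that comes to 28.4 kcal/mol in free energy (harmonic, 1 atm) above the separated molecules at ωB97M-V/def2-TZVP//B3LYP-D3(BJ)/def2-SVP in the gas phase. Does the handling of the low modes matter? Their treatment yields a barrier that comes to 29.1 kcal/mol in free energy (low modes after Grimme, 1 atm) above the separated molecules at ωB97M-V/def2-TZVP//B3LYP-D3(BJ)/def2-SVP in the gas phase. The standard state is one more choice, and with it the calculation has a barrier that comes to 27.2 kcal/mol in free energy (low modes after Grimme, 1 M) above the separated molecules at ωB97M-V/def2-TZVP//B3LYP-D3(BJ)/def2-SVP in the gas phase.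

Must the count begin at the separated molecules? The two partners also form a complex at the reactant end of the path. From that minimum the calculation has a barrier that comes to 21.6 kcal/mol in electronic energy above the complex of the two partners at ωB97M-V/def2-TZVP//B3LYP-D3(BJ)/def2-SVP in the gas phase. The same complex, in free energy, gives a barrier that comes to 23.0 kcal/mol in free energy (low modes after Grimme, 1 M) above the complex of the two partners at ωB97M-V/def2-TZVP//B3LYP-D3(BJ)/def2-SVP in the gas phase.

Where does the step lead? The path shows a reaction energy of -65.7 kcal/mol in electronic energy between the minima at the two ends of the path at B3LYP-D3(BJ)/def2-SVP in the gas phase. The path also shows a reaction energy of -66.7 kcal/mol in electronic energy between the minima at the two ends of the path at ωB97M-V/def2-TZVP//B3LYP-D3(BJ)/def2-SVP in the gas phase. The step has a reaction energy of -72.0 kcal/mol in electronic energy between the separate, relaxed molecules of the two sides at ωB97M-V/def2-TZVP//B3LYP-D3(BJ)/def2-SVP in the gas phase. The blind forecast of -46.0 kcal/mol for the reaction energy in electronic energy between the separate, relaxed molecules of the two sides at ωB97M-V/def2-TZVP//B3LYP-D3(BJ)/def2-SVP in the gas phase came out 26.0 kcal/mol too high.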